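What sits on the reacting atoms? In `O=[C:8]=[CH2:7]` the carbon C7 is a bare methylene end, double-bonded to C8, and C8 carries the oxygen. In `CSC=[C:2]=[O:6]` the carbon C2 carries O6 and is double-bonded to a carbon that bears the methylthio group, which puts that group next to C2 and off the reacting atoms themselves. The reaction as drawn is `O=[C:8]=[CH2:7].CSC=[C:2]=[O:6]>>CS/C=[C:2]1/[CH2:7][C:8](=O)[O:6]1`. The step drawn here, read from left to right, is a [2+2] cycloaddition of two ketenes to a 4-alkylidene beta-lactone (the diketene type). Two bonds form, C7-C2 and C8-O6. The drawn product holds a four-membered ring with one oxygen in it, and the carbon bearing the sulfur stays outside that ring.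

What should the barrier be? The forecaster reasoned that C7, the nucleophilic end, would attack C2. The forecaster reasoned that lone-pair donation from the sulfur would make C2 a weaker electrophile than the central carbon of a bare ketene. That should push the barrier up somewhat. Trading two cumulated pi bonds for two sigma bonds should release energy. The forecaster expected the same conjugation to stabilise the vinyl sulfide of the product, so the step should remain clearly downhill.

Before any number can be trusted, its terms have to be settled. Unless something else is named, an energy here is an electronic energy at ωB97M-V/def2-TZVP on geometries from B3LYP-D3(BJ)/def2-SVP in the gas phase, and a barrier is counted from the separated molecules. How high, then, is the saddle point? The calculation arrives at a barrier in electronic energy above the separated molecules at ωB97M-V/def2-TZVP//B3LYP-D3(BJ)/def2-SVP in the gas phase that comes to 22.5 kcal/mol. The blind forecast of 28.0 kcal/mol for the barrier in electronic energy above the separated molecules at ωB97M-V/def2-TZVP//B3LYP-D3(BJ)/def2-SVP in the gas phase came out 5.5 kcal/mol too high.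

Is that start beyond question? A barrier can be counted from a second starting point as well. The other count yields a barrier in electronic energy above the complex of the two partners at ωB97M-V/def2-TZVP//B3LYP-D3(BJ)/def2-SVP in the gas phase that comes to 25.1 kcal/mol.

Does the figure depend on the method? To find out, the structures must stay fixed while the method changes. Keeping the structures of the saddle point and of the minima on both sides as B3LYP-D3(BJ)/def2-SVP gave them, the barrier in electronic energy above the separated molecules in the gas phase is 18.7 kcal/mol at B3LYP-D3(BJ)/def2-SVP, 21.1 kcal/mol at B3LYP-D3(BJ)/def2-TZVP, 20.5 kcal/mol at M06-2X/6-31G(d), 23.0 kcal/mol at M06-2X/def2-TZVP and 22.5 kcal/mol at ωB97M-V/def2-TZVP. How large is each shift against the level that made the geometries? For the first, in electronic energy in the gas phase, the change from B3LYP-D3(BJ)/def2-SVP to B3LYP-D3(BJ)/def2-TZVP//B3LYP-D3(BJ)/def2-SVP raises the barrier, counted from the separated molecules, by 2.4 kcal/mol. Next, in electronic energy in the gas phase, the change from B3LYP-D3(BJ)/def2-SVP to M06-2X/6-31G(d)//B3LYP-D3(BJ)/def2-SVP raises the barrier, counted from the separated molecules, by 1.8 kcal/mol. Finally, in electronic energy in the gas phase, the change from B3LYP-D3(BJ)/def2-SVP to M06-2X/def2-TZVP//B3LYP-D3(BJ)/def2-SVP raises the barrier, counted from the separated molecules, by 4.2 kcal/mol.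

What happens once a continuum surrounds the molecules? Four treatments are on hand. To begin with, going from the gas phase to a conductor-like polarizable continuum model of toluene at B3LYP-D3(BJ)/def2-SVP, in electronic energy, lowers the barrier, counted from the separated molecules, by 3.3 kcal/mol. The companion treatment adds that going from the gas phase to the SMD (solvation model based on density) continuum model of toluene at B3LYP-D3(BJ)/def2-SVP, in electronic energy, lowers the barrier, counted from the separated molecules, by 3.4 kcal/mol. For the other solvent, going from the gas phase to a conductor-like polarizable continuum model of acetonitrile at B3LYP-D3(BJ)/def2-SVP, in electronic energy, lowers the barrier, counted from the separated molecules, by 6.6 kcal/mol. Its companion completes the set: going from the gas phase to the SMD (solvation model based on density) continuum model of acetonitrile at B3LYP-D3(BJ)/def2-SVP, in electronic energy, lowers the barrier, counted from the separated molecules, by 7.4 kcal/mol.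

Where does the step lead? The path closes with a -23.4 kcal/mol reaction energy in electronic energy between the minima at the two ends of the path at ωB97M-V/def2-TZVP//B3LYP-D3(BJ)/def2-SVP in the gas phase. A companion figure is a -22.9 kcal/mol reaction energy in electronic energy between the minima at the two ends of the path at B3LYP-D3(BJ)/def2-SVP in the gas phase. A third figure stands as a -25.9 kcal/mol reaction energy in electronic energy between the separate, relaxed molecules of the two sides at ωB97M-V/def2-TZVP//B3LYP-D3(BJ)/def2-SVP in the gas phase. The blind forecast of -22.0 kcal/mol for the reaction energy in electronic energy between the separate, relaxed molecules of the two sides at ωB97M-V/def2-TZVP//B3LYP-D3(BJ)/def2-SVP in the gas phase came out 3.9 kcal/mol too high.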